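The bonds to be made in `[Cl:7][C:2][Cl:9].CC(C)(c1cccc([N+](=O)[O-])c1)[C:6]#[CH:4]>>CC(C)(c1cccc([N+](=O)[O-])c1)[C:6]1=[CH:4][C@@:2]1([Cl:7])[Cl:9]` are C2-C4 and C2-C6. No bond breaks as drawn. C4-C6 is drawn triple in the reactant and double in the product, and this is the one further change in the drawing.

Which carbon brings what? In `[Cl:7][C:2][Cl:9]`, C2 stands alone between Cl7 and Cl9, with two bonds and no hydrogen. In `[CH:4]#[C:6]C(C)(C)c1cccc([N+](=O)[O-])c1`, C4 is the terminal alkyne carbon and bears the hydrogen, while C6 bears a quaternary carbon. That quaternary carbon carries two methyl groups and an aryl ring with a nitro group in the meta position. Neither the methyl groups nor the aryl ring holds a bond that changes.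

What comes out? C2 ends with four bonds, to Cl7, Cl9, C4 and C6. C4 keeps its hydrogen and C6 keeps its quaternary carbon. The two alkyne carbons stay bonded to each other, so C2 adds across C4-C6. Both new bonds end on the one atom C2, so a ring closes. The product `CC(C)(C1=CC1(Cl)Cl)c1cccc([N+](=O)[O-])c1` holds a three-membered ring, and the double bond lies inside that ring.

Is anything lost on the way? Every atom of both reactants reappears in the product, so nothing leaves. Cl7-C2 and C2-Cl9 are drawn single on both sides.

How high is the barrier to this product?

Energies are electronic, at B3LYP-D3(BJ)/def2-SVP; the barrier is counted from the complex of the two partners; each number in a solvent rests on single points at the gas-phase geometries and is set against the gas phase; 0.5 kcal/mol or less counts as about the same. The calculation gives the step a barrier of 3.3 kcal/mol in the gas phase.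

In the conductor-like model acetonitrile leaves the barrier unchanged to the tenth of a kcal/mol and toluene leaves it unchanged to the tenth of a kcal/mol: both count as about the same as in the gas phase. In SMD acetonitrile lowers the barrier by 0.7 kcal/mol and toluene lowers it by 0.8 kcal/mol. The two continuum models part most for toluene: SMD gives a barrier 0.8 kcal/mol lower than the conductor-like model.

Which atoms does the step touch?

The charges are IAO charges. The labelled atoms are C2 with its Cl7 and Cl9 from one reactant and the alkyne carbons C4 and C6 from the other; C2-C4 and C2-C6 are the new bonds, and C4-C6 is drawn triple in the reactant and double in the product. Signs aside, the labelled atoms bear 0.17 e less charge at the transition state than at the reactant end of the path. Of every 100 steps computed alike whose labelled atoms bear over 0.10 e less charge, signs aside, at the transition state, acetonitrile in the conductor-like model lowers the barrier in 31, leaves it about the same in 35 and raises it in 34: this step is one of the 35 with about the same barrier; in SMD acetonitrile lowers this step's barrier.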